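`C[C@@:6]12CC[C@@H:3]([CH:7]=[N:9]1)[N:4]=[N:5]2>>C[C:6]1=[N:9][CH:7]=[CH:3]CC1.[N:4]#[N:5]`

`CS[C@H]1C[C@H:3]2[CH:7]=[N:9][C@:6]1(C)[N:5]=[N:4]2>>CS[C@H]1C[CH:3]=[CH:7][N:9]=[C:6]1C.[N:4]#[N:5]`

The pair shown is made of two reactions of a single class: each time, from left to right as drawn, a retro-Diels-Alder loss of dinitrogen from the bridged adduct of an azine and an alkene or allene.

The single change between the two structures is one substituent: the hydrogen member has a hydrogen atom on a ring carbon bonded to C6, and the methylthio member has a methylthio group on that same carbon. The left-hand side of each reaction holds one bridged bicyclic molecule. Its bridgeheads C3 and C6 are joined by a two-carbon bridge, by the pair C7 and N9, and by the pair N5 and N4. The right-hand side of each reaction holds two molecules: a six-membered ring containing one nitrogen atom, and dinitrogen. The dinitrogen contains N4 and N5, and the ring contains the remaining labelled atoms. In both reactions, C6-N5 and N4-C3 are gone from the right-hand side. C6-N9 rises to a double bond, C3-C7 rises to a double bond, C7-N9 drops to a single bond, and N5-N4 rises to a triple bond. The methylthio group stands next to an atom whose bonds change. On the left-hand side its carbon is bonded to bridgehead C6, and on the right-hand side that carbon is bonded to C6 of the C6-N9 double bond. On each side, one methylene carbon separates it from C3.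

Gas phase and electronic energy are common to the four reaction energies; at neither level is a structure relaxed again: reactants and products stand as optimised at B3LYP-D3(BJ)/def2-SVP; which member has the lower, that is the more negative, reaction energy is said only for differences above 1.0 kcal/mol; both reaction energies are defined alike: the difference between the separate, relaxed molecules of the two sides, with the left-hand side subtracted.

For the reaction energy at B3LYP-D3(BJ)/def2-SVP the calculation returns -31.6 kcal/mol for the hydrogen member and -33.7 kcal/mol for the methylthio member: a difference of 2.1 kcal/mol, and the methylthio member lies lower.

The hydrogen member's reaction energy at ωB97M-V/def2-TZVP amounts to -34.3 kcal/mol, the methylthio member's to -36.2 kcal/mol; the two differ by 1.9 kcal/mol, with the methylthio member the lower.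

The difference, the methylthio member's reaction energy less the hydrogen member's, is itself a reaction energy: that of a formal exchange, the methylthio member's reaction run forwards and the hydrogen member's run backwards.

Between B3LYP-D3(BJ)/def2-SVP and ωB97M-V/def2-TZVP the shifts in reaction energy are -2.7 kcal/mol for the hydrogen member, -2.5 kcal/mol for the methylthio member; that takes the difference from -2.1 kcal/mol to -1.9 kcal/mol: a change of 0.2 kcal/mol.

From 385 reactions of this class 416 pairs were formed and counted: by size, reaction energies shift by 3.1 kcal/mol in the median and differences change by 0.2 kcal/mol; eight in ten differences change by no more than 0.5 kcal/mol; ranking is possible at B3LYP-D3(BJ)/def2-SVP for 191 pairs: at ωB97M-V/def2-TZVP the ranking comes out the same in 168, opposite in none, too close to call in 23; this pair was itself counted for the class.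

For one more pair from the class, carry the difference at B3LYP-D3(BJ)/def2-SVP over unchanged; eight times out of ten the difference at ωB97M-V/def2-TZVP lies within 0.5 kcal/mol of that; of the 191 ranked pairs the ranking survives in 168; a difference changes by 0.2 kcal/mol in the median, a reaction energy on its own shifts by 3.1 kcal/mol: at least twice as much; agreement between the two settings is counted; the accuracy of either level is a separate matter.

The rule, applied to this pair, misses by 0.2 kcal/mol, within the 0.5 kcal/mol allowed; the methylthio member stays the lower member, at B3LYP-D3(BJ)/def2-SVP and at ωB97M-V/def2-TZVP.

How often such an estimate holds was counted on some computed cases of the class; for further cases it may hold less often.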